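`[CH:4]#[CH:3].CC(C)O[BH:5]OC(C)C`

C4-B5 and C3-H5 are the bonds you have to make, and B5-H5 is the bond you have to break, in `[CH:4]#[CH:3].CC(C)O[BH:5]OC(C)C>>CC(C)O[B:5](OC(C)C)[CH:4]=[CH2:3]`. As drawn, from left to right, this step is a hydroboration of an alkyne by a free monomeric borane, boron and hydrogen adding to one side over four centres. What are the two molecules? On the left you have ethyne, `[CH:4]#[CH:3]`, two carbons joined by a triple bond, and C4 and C3 each carry one hydrogen and nothing else. Beside it stands the borane, `CC(C)O[BH:5]OC(C)C`. Look at B5: it has three bonds, one to H5 and one to each of two oxygens, and each oxygen carries an isopropyl group. Can you tell C4 from C3 in the drawing? By the label alone: ethyne has no substituent on either carbon. What is new in the product, `[CH2:3]=[CH:4][B:5](OC(C)C)OC(C)C`? B5 now bears C4 where it bore H5, C4 bears boron and one hydrogen, C3 bears two hydrogens, the former H5 among them, and C4-C3 is a double bond. Barriers from the separated molecules, in electronic energy, in the gas phase, on geometries optimised at B3LYP-D3(BJ)/def2-SVP. The barrier of this step: 38.8 kcal/mol at B3LYP/def2-SVP; 32.9 kcal/mol at B3LYP-D3(BJ)/def2-SVP; the move, -5.9 kcal/mol. The class's own record, 126 steps computed alike: a median move of -6.3 kcal/mol, eight of ten from -8.4 kcal/mol to -5.3 kcal/mol: this step lies inside that span. For a next step computed alike expect the barrier at B3LYP-D3(BJ)/def2-SVP within 2.1 kcal/mol of its barrier at B3LYP/def2-SVP plus the class's median: for eight of ten or more of the counted steps the allowance was enough. Taken as it is, this step's barrier at B3LYP/def2-SVP misses the one at B3LYP-D3(BJ)/def2-SVP by 5.9 kcal/mol; the sum with the median is 32.5 kcal/mol, 0.4 kcal/mol the distance left: within the allowance. This step is itself among the 126 steps counted.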